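Both sides of this step hold the same thiophene, the same urea, the same indazole and the same sulfone ring. Here they are in one drawing: `CC(C)(C)c1c[c:6]([C:2]([N:3]2[CH2:1]CS(=O)(=O)C[CH2:4]2)=[O:5])c(NC(=O)Nc2ccc3[nH]ncc3c2)s1`. The carbonyl carbon C2 carries O5, the thiophene carbon C6 and the ring nitrogen N3, and N3 belongs to a saturated ring with the sulfone at its far end. Beside C6 on the thiophene sits the urea, which leads on to the indazole, and a tert-butyl group stands on the same thiophene. What moves? No bond forms or breaks: this is a rotation about the bond from carbon to nitrogen in a tertiary amide. Read the moving part off the drawing: it is C2-N3, the link between the carbonyl carbon and the ring nitrogen, with C1 and C4 as the ring carbons on N3. The neural network potential OrbMol v2 produced the geometries and energies.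

Shown the kind of step, the drawing and a short note on the start, and no number, the forecaster began at the moving bond, an amide link whose partial double bond gave way at the transition state as the nitrogen lone pair turned out of line with the carbonyl. It saw a symmetric sulfone ring on N3 and took the path for a degenerate exchange between ends of about equal energy. The thiophene on C2, it reasoned, donated into the carbonyl and competed with nitrogen, which pulled the barrier down, as in aryl amides. The sulfone, drawing electron density through the ring carbons, made N3 a slightly poorer donor and trimmed the barrier a little further. Against both stood the neighbouring urea hydrogen, which it pictured bonding to O5, polarising the carbonyl, holding it in the plane of the thiophene and pushing the barrier up, with the contact strong in the gas phase and largely surviving, weakened, at the transition state. Crowding from that neighbouring group, it judged, eased somewhat at the top. Weighing these pulls against each other, it settled on one figure for the barrier, and it saw N3 pyramidalising at the saddle point while C2-N3 stretched to a near single-bond value.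

How tall is the climb? Barriers count from the first minimum, as gas-phase electronic energy. The step crosses a barrier of 10.2 kcal/mol. The path started from one initial conformer. For the barrier the guess came to 14.5 kcal/mol, 4.3 kcal/mol too high. OrbMol v2 was trained to match ωB97M-V/def2-TZVPD.

And the two ends? The end lies at 0.0 kcal/mol against the start, which counts as level. In the starting form C4 stands on the side of O5, and in the final form C1 does. C4 and C1 are alike in the drawing, so any gap between the ends comes from the shape of the rest.

Now follow the ring as it swings. The dihedral angle O5-C2-N3-C1 is about 140° in the starting form, 66° at the top of the barrier and about 5° in the final form. The dihedral angle O5-C2-N3-C4 reads -66° at the top of the barrier, against about -5° in the starting form and about -140° in the final form. At the top of the barrier C4 and C1 straddle the carbonyl plane and lean toward O5.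

What happens along the moving bond? C2-N3 moves from 1.38 Å through 1.44 Å at the top of the barrier to 1.38 Å. On the axis at the saddle point the forecaster said 1.45 Å, which is 0.01 Å too long. The angle sum at N3 goes from 352° in the starting form to about 340° at the top of the barrier and to 351° in the final form. C2-C6 runs from 1.47 Å in the starting form to 1.44 Å at the top of the barrier and to 1.47 Å in the final form. C2-O5 stays at 1.23 Å throughout. A turn about C6-C2 comes with the motion. Just one of the two ways over the top was computed.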